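Student: When somebody quotes "the barrier" for this ring closure, which number do they mean?

Tutor: Start with the structures as drawn. The reactant `F/[CH:7]=[CH:4]\[CH:2]=[CH:9]/[CH:6]=[CH2:8]` is an open chain of six carbons with three double bonds. C7 at one end bears the fluorine, and C8 at the other end is a plain methylene carbon. Between them lie C4, C2, C9 and C6, each with one hydrogen. The product `F[C@@H:7]1[CH2:8][CH:6]=[CH:9][CH:2]=[CH:4]1` is a six-membered ring. C8-C7 forms, and it is the one new bond. C8-C6, C9-C2 and C4-C7 each drop to a single bond. C6-C9 and C2-C4 each rise to a double bond. Nothing breaks.

From the structures alone, the forecaster reasoned that the two chain ends would rotate toward each other in one pericyclic event. It expected the fluorine to lie on the inner side of the chain, toward the approaching C8. The forecaster thought that the lone pairs of fluorine would repel the electron density of the new bond, so the barrier should lie a little above that of the chain without fluorine. For the reaction energy, the forecaster argued that a pi bond would be traded for a stronger sigma bond. It also expected the fluorine to be better off on a saturated carbon, which should add to the energy released.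

Now a convention is needed: the level is ωB97M-V/def2-TZVP//B3LYP-D3(BJ)/def2-SVP in the gas phase and the energies are given in electronic energy, unless something else is named; a barrier is counted from the reactant at its lowest located minimum. For the closure itself the calculation finds a 33.0 kcal/mol barrier in electronic energy above the reactant at its lowest located minimum at ωB97M-V/def2-TZVP//B3LYP-D3(BJ)/def2-SVP in the gas phase. On that height, the blind forecast of 31.0 kcal/mol for the barrier in electronic energy above the reactant at its lowest located minimum at ωB97M-V/def2-TZVP//B3LYP-D3(BJ)/def2-SVP in the gas phase was 2.0 kcal/mol too low, which counts as a hit. The energy of the ring against the chain is a reaction energy in electronic energy between the separate, relaxed molecules of the two sides at ωB97M-V/def2-TZVP//B3LYP-D3(BJ)/def2-SVP in the gas phase that comes to -20.6 kcal/mol. The blind forecast of -16.0 kcal/mol for the reaction energy in electronic energy between the separate, relaxed molecules of the two sides at ωB97M-V/def2-TZVP//B3LYP-D3(BJ)/def2-SVP in the gas phase was 4.6 kcal/mol too high.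

The same saddle point can be quoted otherwise once the level is changed: on the geometries optimised at B3LYP-D3(BJ)/def2-SVP, the saddle point's and those of the minima on both sides, the barrier in electronic energy above the reactant at its lowest located minimum in the gas phase comes to 31.3 kcal/mol at B3LYP-D3(BJ)/def2-SVP, 33.4 kcal/mol at B3LYP/6-31G(d), 31.2 kcal/mol at B3LYP-D3(BJ)/6-31G(d), 30.1 kcal/mol at PBE0-D3(BJ)/def2-SVP and 33.0 kcal/mol at ωB97M-V/def2-TZVP. Taking the shifts one at a time, set against B3LYP-D3(BJ)/def2-SVP, B3LYP/6-31G(d)//B3LYP-D3(BJ)/def2-SVP raises the barrier, counted from the reactant at its lowest located minimum, by 2.1 kcal/mol, both in electronic energy in the gas phase. With the dispersion term kept, set against B3LYP-D3(BJ)/def2-SVP, B3LYP-D3(BJ)/6-31G(d)//B3LYP-D3(BJ)/def2-SVP moves the barrier, counted from the reactant at its lowest located minimum, by 0.1 kcal/mol, which counts as about the same, both in electronic energy in the gas phase. For the other functional, set against B3LYP-D3(BJ)/def2-SVP, PBE0-D3(BJ)/def2-SVP//B3LYP-D3(BJ)/def2-SVP lowers the barrier, counted from the reactant at its lowest located minimum, by 1.2 kcal/mol, both in electronic energy in the gas phase.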